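Groups first. The nitrone `C/[N+:7]([O-:9])=[CH:4]/c1ccccc1F` has C4 double-bonded to N7, an ortho-fluorophenyl group on C4, a methyl group on N7, and O9 on N7 with the formal minus charge. The alkene `C/[CH:8]=[CH:5]\C=O` carries a formyl group on C5 and a methyl group on C8, drawn cis to each other. The ends that can react are C4 and O9 on one molecule, C5 and C8 on the other.

Two bonds must form, one from C4 and one from O9. That gives the fork. With the formyl-bearing carbon at oxygen, C4-C8 and O9-C5 form, here in the endo version: `C/[N+:7]([O-:9])=[CH:4]/c1ccccc1F.C/[CH:8]=[CH:5]\C=O>>C[N:7]1[O:9][C@@H:5](C=O)[C@@H:8](C)[C@@H:4]1c1ccccc1F`. With the formyl-bearing carbon at carbon, C4-C5 and O9-C8 form, again in the endo version: `C/[N+:7]([O-:9])=[CH:4]/c1ccccc1F.C/[CH:8]=[CH:5]\C=O>>C[N:7]1[O:9][C@@H:8](C)[C@@H:5](C=O)[C@@H:4]1c1ccccc1F`. As drawn, C4-N7 drops to a single bond and C5-C8 drops to a single bond. Each way comes as endo or exo, which makes four paths, and in all of them the reacting atoms form a ring of five atoms. Endo means the formyl group points to the side of the dipole's middle atom; exo means away from it.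

From the structures alone, the forecaster reasoned that the formyl group would make the alkene the molecule whose empty orbital counts. Its largest coefficient was expected on C8, and O9 was expected to be the richest filled-orbital site of the nitrone. Matching the two should put O9 onto C8 and C4 onto C5. The forecaster argued that the aryl group on C4 would get in the way of a new bond to the methyl-bearing C8, and that the bare O9 would take a substituted carbon easily. The forecaster expected that both paths with the formyl-bearing carbon at carbon would lie below both paths with it at oxygen. The forecaster judged that endo would come in below exo within each pair, with favourable overlap from the formyl group. The forecaster thought that the choice of carbon would outweigh the endo and exo difference.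

Energies are given in electronic energy at ωB97M-V/def2-TZVP//B3LYP-D3(BJ)/def2-SVP in the gas phase and a barrier is counted from the separated molecules, unless something else is named. Now the ranking. The blind forecast that the barriers would rise in the order the endo formyl-bearing carbon at carbon path, the exo formyl-bearing carbon at carbon path, the endo formyl-bearing carbon at oxygen path and the exo formyl-bearing carbon at oxygen path holds as far as the calculation tells them apart: in rising order of the barrier in electronic energy above the separated molecules at ωB97M-V/def2-TZVP//B3LYP-D3(BJ)/def2-SVP in the gas phase: the exo formyl-bearing carbon at carbon path, 8.5 kcal/mol, and the endo formyl-bearing carbon at carbon path, 8.7 kcal/mol, about the same; the endo formyl-bearing carbon at oxygen path, 13.1 kcal/mol; the exo formyl-bearing carbon at oxygen path, 14.9 kcal/mol.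

Next, the saddle points, one path at a time. By bond order is meant the Wiberg bond order in the IAO basis, at B3LYP-D3(BJ)/def2-SVP. The oxygen side of the fork starts with 1.97 Å for C4-C8 and 2.18 Å for O9-C5 at the transition state of the endo formyl-bearing carbon at oxygen path. Along the bond order, C4-C8 has covered 55% of the way to its product bond order, and O9-C5 has covered 32% of the way to its product bond order. Its exo twin shows 2.01 Å for C4-C8 and 2.15 Å for O9-C5 at the transition state of the exo formyl-bearing carbon at oxygen path. Here C4-C8 has covered 53% of the way to its product bond order, and O9-C5 has covered 35% of the way to its product bond order. On the carbon side, the exo structure has 2.32 Å for C4-C5 and 1.87 Å for O9-C8 at the transition state of the exo formyl-bearing carbon at carbon path. There C4-C5 has covered 33% of the way to its product bond order, and O9-C8 has covered 54% of the way to its product bond order. The endo structure shows 2.30 Å for C4-C5 and 1.82 Å for O9-C8 at the transition state of the endo formyl-bearing carbon at carbon path. For this one, C4-C5 has covered 32% of the way to its product bond order, and O9-C8 has covered 57% of the way to its product bond order.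

Back to the carbon side and its two barriers. The barrier in electronic energy above the separated molecules at ωB97M-V/def2-TZVP//B3LYP-D3(BJ)/def2-SVP in the gas phase of the exo formyl-bearing carbon at carbon path and that of the endo formyl-bearing carbon at carbon path lie 0.2 kcal/mol apart, which counts as about the same. The exo formyl-bearing carbon at carbon path and the endo formyl-bearing carbon at carbon path lie too close to name a winner. Across the fork, the barrier in electronic energy above the separated molecules at ωB97M-V/def2-TZVP//B3LYP-D3(BJ)/def2-SVP in the gas phase of the exo formyl-bearing carbon at carbon path lies 4.6 kcal/mol below that of the endo formyl-bearing carbon at oxygen path. The remaining gap: the barrier in electronic energy above the separated molecules at ωB97M-V/def2-TZVP//B3LYP-D3(BJ)/def2-SVP in the gas phase of the exo formyl-bearing carbon at carbon path lies 6.4 kcal/mol below that of the exo formyl-bearing carbon at oxygen path.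

Which forming bond has gone further at each saddle point? At the transition state of the endo formyl-bearing carbon at oxygen path, C4-C8 is further along than O9-C5, and at the transition state of the exo formyl-bearing carbon at oxygen path, C4-C8 is further along than O9-C5. On the carbon side, at the transition state of the endo formyl-bearing carbon at carbon path, O9-C8 is further along than C4-C5. As for the position along the path, the transition state is central in all four paths.

Last, the products. In rising order of the reaction energy in electronic energy between the separate, relaxed molecules of the two sides at ωB97M-V/def2-TZVP//B3LYP-D3(BJ)/def2-SVP in the gas phase: the endo formyl-bearing carbon at carbon path, -31.2 kcal/mol; the exo formyl-bearing carbon at oxygen path, -29.7 kcal/mol, and the endo formyl-bearing carbon at oxygen path, -29.3 kcal/mol, and the exo formyl-bearing carbon at carbon path, -29.0 kcal/mol, about the same.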